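`[C-:9]#[O+:7].C[O:3][C:1](=O)C=O`

Study notes, carbon monoxide insertion. Read the drawings before anything else. One partner is `[C-:9]#[O+:7]`, with C9 as its carbon and O7 as its oxygen. The other is a methyl ester: C1 is the carbonyl carbon, O3 is the methoxy oxygen on it, and the remaining substituent on C1 is the one that varies. That group is formyl in `COC(=O)C=O` and cyano in `COC(=O)C#N`. Labelled, the formyl reaction is `[C-:9]#[O+:7].C[O:3][C:1](=O)C=O>>C[O:3][C:9](=[O:7])[C:1](=O)C=O`, and the cyano reaction is the same with the group swapped.

Three bonds form or break. C1-C9 forms, C9-O3 forms and C1-O3 breaks, so the methoxy oxygen moves from C1 onto C9 and C9 ends up inserted between them. In both products C9 is a new carbonyl carbon. The varied group sits directly on a reacting atom: C1 makes one of the new bonds and gives up the old one.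

From the structures alone, the forecaster reasoned that the carbon of carbon monoxide would be a weak nucleophile. It reasoned that the barrier should hang mainly on how electrophilic C1 would be. The forecaster thought the cyano group would pull density from C1 and would stay out of the path of C9. The formyl group should also withdraw, but it would give up part of its conjugation on the way to the saddle. The forecaster concluded that the cyano member would have the lower barrier and that the gap between the members would be definite.

What follows is electronic energy at ωB97M-V/def2-TZVP on geometries from B3LYP-D3(BJ)/def2-SVP in the gas phase wherever nothing else is named, with each barrier counted from the complex of the two partners. The order of the two members: the blind forecast that the cyano member would have the lower barrier does not hold: the barrier in electronic energy above the complex of the two partners at ωB97M-V/def2-TZVP//B3LYP-D3(BJ)/def2-SVP in the gas phase for the cyano member, 60.5 kcal/mol, is higher than that for the formyl member, 55.1 kcal/mol. The blind forecast of 2.0 kcal/mol for the gap by which the cyano member would lie below the other, both barriers taken in electronic energy above the complex of the two partners at ωB97M-V/def2-TZVP//B3LYP-D3(BJ)/def2-SVP in the gas phase, came out 7.4 kcal/mol too large. Side by side, the barrier in electronic energy above the complex of the two partners at ωB97M-V/def2-TZVP//B3LYP-D3(BJ)/def2-SVP in the gas phase of the formyl member lies 5.4 kcal/mol below that of the cyano member.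

Now the two transition states, with the change at C1 in mind. Bond orders are Wiberg bond orders in the IAO basis and charges are IAO charges, at B3LYP-D3(BJ)/def2-SVP. At each of them, three of the four labelled atoms form a ring, and a bond that changes lies outside it. For position along the path, the transition state is central in both members. For the overall picture of the bonds and of C9, the two members are about the same in the mean share of their change in bond order that the three forming and breaking bonds have made, the charge on C9 and the synchronicity, all at the transition state.

The questions start at C1, where the group sits. How do C1-C9 and C1-O3 compare in the cyano member? C1-C9 is further along than C1-O3 at the transition state of the cyano member. And the bond that C9 makes to O3? C1-O3 is further along than C9-O3 at the transition state of the cyano member, and C1-C9 is further along than C9-O3 at the transition state of the cyano member. The formyl member comes next, with C9-O3 as the reference bond. At the transition state of the formyl member, C9-O3 is less advanced than C1-C9. The bond that breaks goes beside it too: C1-O3 is further along than C9-O3 at the transition state of the formyl member.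

Charges next, on the two atoms of the bond that breaks. On C1, the charge on C1 at the transition state of the formyl member, 0.36 e, is more negative than that at the transition state of the cyano member, 0.40 e. On O3, the charge on O3 at the transition state of the cyano member, -0.39 e, is more positive than that at the transition state of the formyl member, -0.42 e.

For where the step ends, the reaction energy in electronic energy between the minima at the two ends of the path at ωB97M-V/def2-TZVP//B3LYP-D3(BJ)/def2-SVP in the gas phase for the cyano member, 11.0 kcal/mol, and that for the formyl member, 10.3 kcal/mol, are about the same. One look at the geometry's own level: there the calculation has a barrier of 49.0 kcal/mol in electronic energy above the complex of the two partners at B3LYP-D3(BJ)/def2-SVP in the gas phase for the formyl member. Beside it stands a barrier of 54.0 kcal/mol in electronic energy above the complex of the two partners at B3LYP-D3(BJ)/def2-SVP in the gas phase for the cyano member.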